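Take a look at `Fc1cccc([C:7]([S:8][CH2:3][CH:2]=[CH2:9])=[CH2:5])c1` and tell me what sits on the reacting atoms. C7 carries an aryl ring with a fluorine at the meta position. C7 is also bonded to S8 and joined by a double bond to the methylene end C5. S8 is bonded to C3, a methylene group; C3 is bonded to C2, and C2 is joined by a double bond to the methylene end C9. What do C3, C5 and C9 carry apart from hydrogen? Nothing: the aryl ring on C7 is the one substituent on the chain of reacting atoms.

Now, what has to happen? Here is the reaction: `Fc1cccc([C:7]([S:8][CH2:3][CH:2]=[CH2:9])=[CH2:5])c1>>Fc1cccc([C:7](=[S:8])[CH2:5][CH2:9][CH:2]=[CH2:3])c1`. C5-C9 forms and S8-C3 breaks. C7-S8 rises to a double bond and C3-C2 rises to a double bond, while C5-C7 drops to a single bond and C2-C9 drops to a single bond.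

Where is the fork, if both paths change the same bonds? The six reacting atoms S8, C3, C2, C9, C5 and C7 form a ring at the transition state, and that ring can take two shapes, chair or boat. The two paths go by those names, and they start from the same reactant.

What would you say from the structures alone? The forecaster expected that the chair path would have the lower barrier. The forecaster reasoned that the chair would keep the two partial pi systems staggered, while the boat would force the allyl and vinyl fragments to eclipse. It thought that the long carbon-sulfur bonds would make the ring looser and the eclipsing in the boat less severe. It judged that no substituent on C3, C5 or C9 could flip the order, and it expected that the meta fluorine would tune both paths equally. From all this the forecaster guessed a size for the gap between the two barriers.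

Energies are given in electronic energy at ωB97M-V/def2-TZVP//B3LYP-D3(BJ)/def2-SVP in the gas phase, unless something else is named, and a barrier is counted from the reactant at its lowest located minimum. As to the two barriers, the blind forecast that the chair path would have the lower barrier holds: the barrier in electronic energy above the reactant at its lowest located minimum at ωB97M-V/def2-TZVP//B3LYP-D3(BJ)/def2-SVP in the gas phase on the boat path, 31.8 kcal/mol, is higher than that on the chair path, 25.7 kcal/mol. The blind forecast of 4.0 kcal/mol for the gap by which the chair path would lie below the other, both barriers taken in electronic energy above the reactant at its lowest located minimum at ωB97M-V/def2-TZVP//B3LYP-D3(BJ)/def2-SVP in the gas phase, came out 2.1 kcal/mol too small.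

With both barriers on the table, walk each path to its saddle point. Where does the chair stand? The optimised structure has lengths of 2.09 Å for C5-C9 and 2.27 Å for S8-C3 at the chair transition state. To say how far each bond has moved you need a measure: bond orders are Wiberg bond orders in the IAO basis, at B3LYP-D3(BJ)/def2-SVP. At the chair transition state, S8-C3 and C5-C9 are about equally far along.

And the boat? Its optimised structure has lengths of 2.19 Å for C5-C9 and 2.42 Å for S8-C3 at the boat transition state.

How far have the two bonds come on each path? The mean share of their change in bond order that the two forming and breaking bonds have made at the chair transition state, 47%, and that at the boat transition state, 49%, are about the same. Where along the path do the two saddle points stand? The transition state is central in both paths. And how evenly do the forming and breaking bonds move? The synchronicity at the boat transition state, 0.83, is smaller than that at the chair transition state, 0.99.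

Now look at the product side. Both paths end in `C=CCCC(=S)c1cccc(F)c1`, and in the calculation the reaction energy in electronic energy between the separate, relaxed molecules of the two sides at ωB97M-V/def2-TZVP//B3LYP-D3(BJ)/def2-SVP in the gas phase on the chair path, -2.2 kcal/mol, and that on the boat path, -2.1 kcal/mol, are about the same.

Back to the saddle points for the verdict. The chair path is favoured over the boat path, of the paths computed, and the barrier in electronic energy above the reactant at its lowest located minimum at ωB97M-V/def2-TZVP//B3LYP-D3(BJ)/def2-SVP in the gas phase of the boat path lies 6.1 kcal/mol above that of the chair path. One more pair of barriers comes from the method used for the geometries: the barrier in electronic energy above the reactant at its lowest located minimum at B3LYP-D3(BJ)/def2-SVP in the gas phase on the boat path, 23.8 kcal/mol, is higher than that on the chair path, 18.9 kcal/mol.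

What about the barrier and the C5-C9 distance at the transition state?

In this pair the lower barrier in electronic energy above the reactant at its lowest located minimum at ωB97M-V/def2-TZVP//B3LYP-D3(BJ)/def2-SVP in the gas phase goes with the shorter C5-C9 distance at the transition state.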